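Two partners: `CC[C:6]#[N+:9][CH2-:4]` and `CC(C)[C:1]#[C:7]C`. On the one side, C6 carries an ethyl group and is bound to N9, which has the formal positive charge, and N9 is bound to C4, a bare methylene end with the formal negative charge. On the other side, C1 carries an isopropyl group, C7 carries a methyl group, and C1 and C7 share the triple bond. Both groups on the triple bond are plain alkyl groups.

Worth noting for later: the two paths use the same four reacting carbons and differ only in the pairing. Path 1 is drawn as `CC[C:6]#[N+:9][CH2-:4].CC(C)[C:1]#[C:7]C>>CC[C:6]1=[N:9][CH2:4][C:1](C(C)C)=[C:7]1C`. Here C6-C7 and C4-C1 form, so the ethyl-bearing carbon bonds to the methyl-bearing carbon and the methylene end bonds to the isopropyl-bearing carbon. Path 2 is drawn as `CC[C:6]#[N+:9][CH2-:4].CC(C)[C:1]#[C:7]C>>CC[C:6]1=[N:9][CH2:4][C:7](C)=[C:1]1C(C)C`. Here C6-C1 and C4-C7 form, so the ethyl-bearing carbon bonds to the isopropyl-bearing carbon and the methylene end bonds to the methyl-bearing carbon. Both products, as drawn, are five-membered rings with one nitrogen in the ring. The bond between C1 and C7 is drawn triple on the left and double on the right in both paths, and so is the bond between C6 and N9.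

The forecaster reasoned that plain alkyl groups on both alkyne carbons left the triple bond with a weak electronic bias. It thought that any such bias would send the methylene end C4 toward C7, and that it would be small. The forecaster argued that group size would decide the matter. It pictured the ethyl group and the isopropyl group forced toward each other on neighbouring forming centres in path 2. In path 1 those two groups would sit one per side, and that arrangement should cost less. The forecaster judged that this effect would outweigh the electronic bias. The forecaster expected that path 1 would have the lower barrier.

Unless something else is named, an energy here is an electronic energy at ωB97M-V/def2-TZVP on geometries from B3LYP-D3(BJ)/def2-SVP in the gas phase and a barrier is counted from the separated molecules. The blind forecast that path 1 would have the lower barrier does not hold: the barrier in electronic energy above the separated molecules at ωB97M-V/def2-TZVP//B3LYP-D3(BJ)/def2-SVP in the gas phase on path 2, 10.8 kcal/mol, and that on path 1, 11.3 kcal/mol, are about the same.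

Next, the geometry of the two saddle points, one pair of bonds at a time. C6-C7 at the transition state of path 1, 2.45 Å, is shorter than C4-C1, 2.50 Å. By bond order is meant the Wiberg bond order in the IAO basis, at B3LYP-D3(BJ)/def2-SVP. On that scale, C6-C7 has covered 18% of the way to its product bond order at the transition state of path 1, and C4-C1 has covered 20% of the way to its product bond order. C4-C1 and C6-C7 are about equally far along at the transition state of path 1.

Now the other pairing. C4-C7 at the transition state of path 2, 2.50 Å, is longer than C6-C1, 2.45 Å. For these two bonds, C6-C1 has covered 19% of the way to its product bond order at the transition state of path 2, and C4-C7 has covered 20% of the way to its product bond order. At the transition state of path 2, C4-C7 and C6-C1 are about equally far along. Looking across the pair, the transition state is early in both paths.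

On to the two ring products. The reaction energy in electronic energy between the separate, relaxed molecules of the two sides at ωB97M-V/def2-TZVP//B3LYP-D3(BJ)/def2-SVP in the gas phase on path 1, -94.6 kcal/mol, is lower than that on path 2, -93.0 kcal/mol.

Back to the barriers for the verdict: the barrier in electronic energy above the separated molecules at ωB97M-V/def2-TZVP//B3LYP-D3(BJ)/def2-SVP in the gas phase of path 1 and that of path 2 lie 0.5 kcal/mol apart, which counts as about the same. Path 2 and path 1 lie too close to name a winner.

A last pair of numbers for later reference. The barrier in electronic energy above the separated molecules at B3LYP-D3(BJ)/def2-SVP in the gas phase on path 2, 8.3 kcal/mol, and that on path 1, 8.7 kcal/mol, are about the same.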